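How high is the barrier when these two partners close a ring, and is it one figure everywhere?

Start with the drawing: `C[C:8](=[O:1])[CH:2]=[C:7]=[O:10].Brc1ccc([C:4]#[CH:6])cc1>>C[c:8]1[o:1][cH:6][c:4](-c2ccc(Br)cc2)[c:7](=[O:10])[cH:2]1`. Take the open chain on the left. C8 is a ketone carbon with a methyl group on it, double-bonded to O1. Its other neighbour is C2, a carbon with one hydrogen. C2 is double-bonded to C7, and C7 bears two double bonds and no hydrogen, one to C2 and one to O10.

On the other partner, C4 carries the bromophenyl ring, with the bromine opposite the point of attachment. C6 is the end of the triple bond and has one hydrogen on it. One alkyne carbon therefore bears an aryl group, and the other bears only hydrogen.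

Now read the chain as four atoms in a row: O1, C8, C2, C7. Its two ends are O1 and C7, and the triple bond supplies two carbons to bridge them. The product shows which carbon goes where. O1-C6 forms at the hydrogen-bearing end of the triple bond, and C7-C4 forms at the aryl-bearing end. The product is a six-membered ring with one oxygen in it.

The bonds of the chain rearrange around that ring: O1-C8 drops to a single bond, C2-C7 drops to a single bond, and C8-C2 rises to a double bond. The triple bond C6-C4 drops to a double bond. The methyl group remains on C8, beside O1, and the aryl group remains on C4, beside C7. All of these changes belong to one step.

Each number in a solvent rests on single points at the gas-phase geometries, in electronic energy at B3LYP-D3(BJ)/def2-SVP, and is set against the gas phase; the barrier is counted from the complex of the two partners; up to 0.5 kcal/mol counts as about the same. For this saddle point the calculation finds a barrier of 23.2 kcal/mol in the gas phase. In acetonitrile the conductor-like model raises the barrier by 1.4 kcal/mol and SMD raises it by 1.2 kcal/mol. In toluene the conductor-like model raises the barrier by 0.7 kcal/mol and SMD raises it by 0.6 kcal/mol. Of the two solvents in the conductor-like model, acetonitrile gives the higher barrier, by 0.7 kcal/mol. In the drawn product O10 is an exocyclic oxygen on C7. The charges are IAO charges. The labelled atoms are O1, C8, C2, C7 and O10 of the open chain and C4 and C6 of the triple bond, and at them O1-C6 and C7-C4 form, O1-C8 and C2-C7 drop to single bonds, C6-C4 drops to a double bond and C8-C2 rises to a double bond. Signs aside, the labelled atoms bear 0.20 e less charge at the transition state than at the reactant end of the path. Of every 100 steps computed alike whose labelled atoms bear over 0.10 e less charge, signs aside, at the transition state, acetonitrile in the conductor-like model lowers the barrier in 31, leaves it about the same in 35 and raises it in 34: this step is one of the 34 with the higher barrier; in SMD acetonitrile raises this step's barrier.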